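Good morning, everyone. Look at the bonds in `C[C:5]1=[N+:2]([O-:6])CCC1.FC(F)(F)[N:8]=[CH2:1]>>C[C@@:5]12CCC[N:2]1[O:6][N:8](C(F)(F)F)[CH2:1]2`: C5-C1 and O6-N8 have to form. Nothing is drawn as breaking outright, but C5-N2 drops to a single bond, and C1-N8 drops to a single bond. The methyl group stays on C5, the trifluoromethyl group stays on N8, and O6 stays on N2. A new ring closes through C5, C1, N8, O6 and N2, a ring of five atoms that shares C5 and N2 with the ring already there, which also has five atoms. The saddle point in question is the endo one.

As drawn, from left to right, this step is a 1,3-dipolar cycloaddition of a nitrone to an imine. This way round is computed here as a rival to the other one; whether partners of these two kinds take it in an experiment is not said here.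

So what do you mean when you say "the barrier" of this saddle point? How high is it, and does the answer move when you change the kind of energy, the level of theory or the medium? You need a convention to begin with: barriers are counted from the separated molecules; unless something else is named they are given in electronic energy, in the gas phase, at ωB97M-V/def2-TZVP//B3LYP-D3(BJ)/def2-SVP.

On that footing, the saddle point carries a 17.1 kcal/mol barrier in electronic energy above the separated molecules at ωB97M-V/def2-TZVP//B3LYP-D3(BJ)/def2-SVP in the gas phase. What happens once the vibrations enter? With zero-point energy, the step shows a 19.2 kcal/mol barrier in electronic energy with zero-point energy above the separated molecules at ωB97M-V/def2-TZVP//B3LYP-D3(BJ)/def2-SVP in the gas phase. Turn to enthalpy and you meet an 18.1 kcal/mol barrier in enthalpy above the separated molecules at ωB97M-V/def2-TZVP//B3LYP-D3(BJ)/def2-SVP in the gas phase. And free energy? Here the calculation finds a 33.4 kcal/mol barrier in free energy (harmonic, 1 atm) above the separated molecules at ωB97M-V/def2-TZVP//B3LYP-D3(BJ)/def2-SVP in the gas phase.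

Now the soft vibrations. The treatment of low modes after Grimme gives each vibration an entropy between that of a harmonic oscillator and that of a free rotor, the softer the vibration the closer to the rotor, while zero-point energy and enthalpy stay harmonic. Treated that way, the same saddle point has a 33.8 kcal/mol barrier in free energy (low modes after Grimme, 1 atm) above the separated molecules at ωB97M-V/def2-TZVP//B3LYP-D3(BJ)/def2-SVP in the gas phase.

What about the standard state? Change it, and the harmonic treatment gives a 31.5 kcal/mol barrier in free energy (harmonic, 1 M) above the separated molecules at ωB97M-V/def2-TZVP//B3LYP-D3(BJ)/def2-SVP in the gas phase. The treatment of low modes, in that same standard state, gives a 31.9 kcal/mol barrier in free energy (low modes after Grimme, 1 M) above the separated molecules at ωB97M-V/def2-TZVP//B3LYP-D3(BJ)/def2-SVP in the gas phase.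

How much hangs on the level of theory? Keeping the structures of the saddle point and of the minima on both sides as B3LYP-D3(BJ)/def2-SVP gave them, the barrier in electronic energy above the separated molecules in the gas phase is 10.0 kcal/mol at B3LYP-D3(BJ)/def2-SVP, 18.9 kcal/mol at B3LYP/6-31G(d), 14.0 kcal/mol at PBE0-D3(BJ)/def2-TZVP, 18.3 kcal/mol at ωB97X-D/def2-TZVP and 17.1 kcal/mol at ωB97M-V/def2-TZVP. And each shift against the level that made the geometries? To begin with, in electronic energy in the gas phase, the change from B3LYP-D3(BJ)/def2-SVP to B3LYP/6-31G(d)//B3LYP-D3(BJ)/def2-SVP raises the barrier, counted from the separated molecules, by 8.9 kcal/mol. Next, in electronic energy in the gas phase, the change from B3LYP-D3(BJ)/def2-SVP to PBE0-D3(BJ)/def2-TZVP//B3LYP-D3(BJ)/def2-SVP raises the barrier, counted from the separated molecules, by 4.0 kcal/mol. Then, in electronic energy in the gas phase, the change from B3LYP-D3(BJ)/def2-SVP to ωB97X-D/def2-TZVP//B3LYP-D3(BJ)/def2-SVP raises the barrier, counted from the separated molecules, by 8.3 kcal/mol.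

What does a surrounding continuum do? Take one solvent: going from the gas phase to a conductor-like polarizable continuum model of acetonitrile at B3LYP-D3(BJ)/def2-SVP, in electronic energy, moves the barrier, counted from the separated molecules, by 0.9 kcal/mol, which counts as about the same, and going from the gas phase to the SMD (solvation model based on density) continuum model of acetonitrile at B3LYP-D3(BJ)/def2-SVP, in electronic energy, moves the barrier, counted from the separated molecules, by 1.0 kcal/mol, which counts as about the same. Take the other: going from the gas phase to a conductor-like polarizable continuum model of toluene at B3LYP-D3(BJ)/def2-SVP, in electronic energy, moves the barrier, counted from the separated molecules, by 0.6 kcal/mol, which counts as about the same, while going from the gas phase to the SMD (solvation model based on density) continuum model of toluene at B3LYP-D3(BJ)/def2-SVP, in electronic energy, moves the barrier, counted from the separated molecules, by 0.0 kcal/mol, which counts as about the same.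

Where does the step lead? The step has a reaction energy of 11.9 kcal/mol in electronic energy between the minima at the two ends of the path at B3LYP-D3(BJ)/def2-SVP in the gas phase. It also has a reaction energy of 6.4 kcal/mol in electronic energy between the minima at the two ends of the path at ωB97M-V/def2-TZVP//B3LYP-D3(BJ)/def2-SVP in the gas phase.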